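The forecaster could see two structures, the bonds that change, the level, the medium and the question asked; it could see no number of the calculation, neither a length nor an energy. The drawn product is a four-membered ring with one oxygen in it, a carbonyl group on one ring carbon, a chlorine on the next and a difluoromethyl group on the third. Partner A is `O=[C:3]=[CH:8]Cl`, which bears C3 and C8, and partner B is `[O:4]=[CH:1]C(F)F`, which bears C1 and O4. C8 carries the chlorine and C1 carries the difluoromethyl group. C8-C1 forms and C3-O4 forms; C8-C3 drops to a single bond and C1-O4 drops to a single bond. The drawings leave the rest open: how the two new bonds share the work, where the saddle point lies along the path and what height the barrier reaches.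

The forecaster reasoned that the lone pair on O4 would attack the electrophilic C3 and that C3-O4 would run ahead of C8-C1. The forecaster expected C3-O4 to be fairly short at the transition state and C8-C1 to be long. The forecaster thought that the chlorine on C8 would make C3 more electrophilic and that the difluoromethyl group would do the same for C1. The forecaster assumed that the gas phase would give no help to separated charge. It reasoned that the entropic price of assembling the ring would add to the electronic cost of the barrier. It reasoned that a transition state with one bond well formed and the other barely begun should be central.

The calculation's answer starts with the form of the path: the path runs in one stage. The energies come next. Unless something else is named, an energy here is a free energy (harmonic, 1 M) at ωB97M-V/def2-TZVP on geometries from B3LYP-D3(BJ)/def2-SVP in the gas phase, and a barrier is counted from the complex of the two partners. The free-energy climb from the complex is the next question. With the saddle point and the minima on both sides kept as optimised at B3LYP-D3(BJ)/def2-SVP, the barrier in free energy (harmonic, 1 M) above the complex of the two partners in the gas phase comes to 21.2 kcal/mol at B3LYP-D3(BJ)/def2-SVP, 25.1 kcal/mol at M06-2X/6-311+G(d,p), 23.3 kcal/mol at M06-2X/6-31G(d), 18.9 kcal/mol at PBE0-D3(BJ)/def2-TZVP and 23.3 kcal/mol at ωB97M-V/def2-TZVP. The blind forecast of 22.0 kcal/mol for the barrier in free energy (harmonic, 1 M) above the complex of the two partners at ωB97M-V/def2-TZVP//B3LYP-D3(BJ)/def2-SVP in the gas phase came out 1.3 kcal/mol too low, which counts as a hit. The step as a whole carries a reaction energy of -30.9 kcal/mol in free energy (harmonic, 1 M) between the minima at the two ends of the path at ωB97M-V/def2-TZVP//B3LYP-D3(BJ)/def2-SVP in the gas phase.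

Now the geometry of the saddle point, beginning with the carbon-carbon bond. The calculation places C8-C1 at 1.54 Å at the product end of the path and C8-C1 at 2.17 Å at the transition state. The forecast of 2.40 Å for C8-C1 came out 0.23 Å too long. The carbon-oxygen bond shows C3-O4 at 1.38 Å at the product end of the path and C3-O4 at 1.98 Å at the transition state. The forecast of 1.80 Å for C3-O4 came out 0.18 Å too short.

The electrons come next, starting from the frontier orbitals of the partners, where the gap from the HOMO of partner A to the LUMO of partner B at B3LYP-D3(BJ)/def2-SVP, 4.7 eV, is smaller than the gap from the HOMO of partner B to the LUMO of partner A at B3LYP-D3(BJ)/def2-SVP, 5.7 eV. By bond order is meant the Wiberg bond order in the IAO basis, by charge the IAO charge, at B3LYP-D3(BJ)/def2-SVP. In those terms, partner A has given up 0.12 e of charge at the transition state, and partner B has taken up 0.12 e of charge at the transition state. For the forming bonds, the bond order of C8-C1 at the transition state, 0.33, and that of C3-O4, 0.29, are about the same. The two bonds drawn double in the partners stand at a C8-C3 bond order of 1.35 at the transition state and a C1-O4 bond order of 1.48. How far along the path does all this place the saddle point? C8-C1 stands at 33% of its change in bond order, and C3-O4 stands at 28% of its change in bond order. The two forming bonds have made 30% of their change in bond order on average, with a synchronicity of 0.92 at the transition state. They form more evenly than the forecaster expected when it put C3-O4 well ahead of C8-C1. The blind forecast that the transition state would be central does not hold: this is an early transition state.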